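Start with the drawing and with what hangs on the two-carbon chain: `C[Si](C)(C)O[CH2:1][CH2:5][Se@@:4](C)=[O:7]>>C[Se:4][OH:7].C[Si](C)(C)O[CH:1]=[CH2:5]`. As drawn, from left to right, this step is a selenoxide syn elimination. The reactant `C[Se@@:4](=[O:7])[CH2:5][CH2:1]O[Si](C)(C)C` has Se4 drawn as a stereocentre, bearing a methyl group, a double bond to O7, and the chain carbon C5. C5 is a methylene carbon joined to Se4 and to C1. C1 bears the trimethylsilyloxy group, H1 and one further hydrogen, and it stands next to the carbon that holds the selenium. H1 passes from C1 to O7: H1-C1 breaks and H1-O7 forms. C5-Se4 breaks, and the selenium leaves the chain with its methyl group and O7. C1-C5 rises to a double bond. One molecule becomes two. The first product is the selenenic acid `C[Se:4][OH:7]`, in which O7 is singly bonded to Se4 and bears the former H1. The second is the silyl vinyl ether `[CH2:5]=[CH:1]O[Si](C)(C)C`, with the trimethylsilyloxy group on C1 and a methylene end at C5. As its zero a barrier has the reactant at its lowest located minimum; nothing was optimised in a solvent model: the gas-phase geometries are kept, and the energy in such a model is computed on them as they are; barriers are told in electronic energy, at B3LYP-D3(BJ)/def2-SVP. This step has a barrier of 22.0 kcal/mol in the gas phase and one of 23.8 kcal/mol in a conductor-like polarizable continuum model of acetonitrile: a change of +1.8 kcal/mol. Taking the 134 counted steps of the class together, the barrier shifts by a median of +2.1 kcal/mol, in eight of ten steps by +0.8 kcal/mol to +3.0 kcal/mol; this step, itself counted, lies within that span. If a further step of this class is in question, to get the barrier in the conductor-like model of acetonitrile, add 2.1 kcal/mol to the one in the gas phase, plus or minus 1.3 kcal/mol (so far does the span reach from its median); the margin is on the shift alone, not on how true the continuum model is; more than half of the median shift is margin here (1.3 kcal/mol of 2.1 kcal/mol): the direction carries to a further step, the size much less so. This step's barrier by the rule is 22.0 kcal/mol plus 2.1 kcal/mol, which is 24.1 kcal/mol, beside 23.8 kcal/mol computed in the conductor-like model of acetonitrile; the two lie 0.3 kcal/mol apart, inside the margin; the barrier in the gas phase, left as it is, lies 1.8 kcal/mol from the value computed in the conductor-like model of acetonitrile. This step's gas-phase barrier is better taken from ωB97M-V/def2-TZVP, which on the same geometries gives 30.3 kcal/mol.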